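`O=S(=O)(c1ccccc1)[N:9]=[N+:8]=[N-:1].CC(=O)[C:4]#[CH:7]`

On seeing the structures the forecaster thought of the groups they carry, the sulfonyl group on N9 and the acetyl group on C4: `O=S(=O)(c1ccccc1)[N:9]=[N+:8]=[N-:1].CC(=O)[C:4]#[CH:7]>>CC(=O)[c:4]1[n:1][n:8][n:9](S(=O)(=O)c2ccccc2)[cH:7]1`.

As drawn, from left to right, this step is a 1,3-dipolar cycloaddition of an azide to an alkyne.

Partner A is `[N-:1]=[N+:8]=[N:9]S(=O)(=O)c1ccccc1`, which bears N1, N8 and N9, and partner B is `[CH:7]#[C:4]C(C)=O`, which bears C4 and C7.

The drawing settles what has to happen. N9 stands at one end of the chain of three nitrogens and bears the sulfonyl group, N8 stands between N9 and N1, and N1 stands at the other end with no substituent. C7 bears a hydrogen, and C4 bears the acetyl group. Two new bonds form, N9-C7 and N1-C4. The ring of the product has five atoms.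

How high should the barrier be? The forecaster reasoned that the sulfonyl group would pull electron density out of the azide and bring its frontier orbitals down. It reasoned that the acetyl group would make the alkyne electron-poor as well. The forecaster judged two electron-poor partners a mismatched pair for orbital interaction, and it expected a barrier above that of an azide meeting an electron-rich alkyne. It expected the ring being formed and the linear alkyne to keep that barrier in the ordinary range.

Which new bond should be the shorter one at the transition state? The forecaster mistakenly reasoned that the sulfonyl group would make N1 the more nucleophilic end and N9 comparatively electrophilic; in an azide the nucleophilic end is the substituted nitrogen, here N9. It expected C7 to be the electrophilic site of the alkyne and C4 to tolerate developing negative character. Taking N1 for the nucleophilic end, the forecaster argued that the carbonyl should stabilise electron flow from N1 into the alkyne. It expected N1-C4 to be the more advanced bond and the shorter one, and it expected N9-C7 to trail as a link between what it took to be two electron-poor atoms.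

How far along should the transition state stand? The forecaster expected a strongly exothermic step from the ring being formed. It judged the bonds at the transition state advanced enough to call it central.

Now the energies. The level is ωB97M-V/def2-TZVP//B3LYP-D3(BJ)/def2-SVP in the gas phase and the energies are given in electronic energy, unless something else is named; a barrier is counted from the separated molecules.

What do the frontier orbitals look like? Partner A has the HOMO of partner A at -7.8 eV at B3LYP-D3(BJ)/def2-SVP and the LUMO of partner A at -2.2 eV at B3LYP-D3(BJ)/def2-SVP. Partner B has the HOMO of partner B at -7.4 eV at B3LYP-D3(BJ)/def2-SVP and the LUMO of partner B at -1.8 eV at B3LYP-D3(BJ)/def2-SVP. The gap from the HOMO of partner A to the LUMO of partner B at B3LYP-D3(BJ)/def2-SVP, 6.0 eV, is larger than the gap from the HOMO of partner B to the LUMO of partner A at B3LYP-D3(BJ)/def2-SVP, 5.2 eV.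

What does the climb cost each partner? The 21.4 kcal/mol of electronic energy to distort partner A, the 6.8 kcal/mol of electronic energy to distort partner B and the electronic interaction energy of -17.2 kcal/mol between them add up to the barrier of 11.0 kcal/mol in electronic energy above the separated molecules at B3LYP-D3(BJ)/def2-SVP in the gas phase.

How high is the climb for the step as a whole? The calculation arrives at a 16.9 kcal/mol barrier in electronic energy above the separated molecules at ωB97M-V/def2-TZVP//B3LYP-D3(BJ)/def2-SVP in the gas phase. The blind forecast of 21.0 kcal/mol for the barrier in electronic energy above the separated molecules at ωB97M-V/def2-TZVP//B3LYP-D3(BJ)/def2-SVP in the gas phase came out 4.1 kcal/mol too high.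

The step from end to end has a reaction energy in electronic energy between the separate, relaxed molecules of the two sides at ωB97M-V/def2-TZVP//B3LYP-D3(BJ)/def2-SVP in the gas phase that comes to -71.3 kcal/mol.

What do the two new bonds look like at the saddle point? The optimised structure has N9-C7 at 2.05 Å at the transition state. The forecast of 2.32 Å for N9-C7 came out 0.27 Å too long.

The same structure has N1-C4 at 2.29 Å. The forecast of 2.17 Å for N1-C4 came out 0.12 Å too short, which counts as a hit.

N1-C4 at the transition state, 2.29 Å, is longer than N9-C7, 2.05 Å. The forecast that N1-C4 would be the shorter, more advanced bond does not hold. The product has N9-C7 at 1.36 Å at the product end of the path and N1-C4 at 1.37 Å.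

How far along is the transition state? The path runs in one stage. The bond orders are of Wiberg's kind, in the IAO basis and the charges are IAO charges, at B3LYP-D3(BJ)/def2-SVP.

The saddle point carries a bond order of 0.35 for N9-C7 at the transition state and a bond order of 0.27 for N1-C4. The bonds that the two partners bring with them stand at a bond order of 1.39 for N9-N8, a bond order of 2.20 for N8-N1 and a bond order of 2.47 for C7-C4.

N9-C7 has covered 27% of the way to its product bond order, and N1-C4 has covered 20% of the way to its product bond order. The two forming bonds have made 24% of their change in bond order on average. The blind forecast that the transition state would be central does not hold: the transition state is early.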